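`[CH2:4]=[CH2:1].C[C:8](=[O:7])[O:6][OH:10]>>[CH2:4]1[CH2:1][O:10]1.C[C:8]([OH:7])=[O:6]`

`FC(F)(F)C(F)(F)[CH:1]=[CH2:4].C[C:8](=[O:7])[O:6][OH:10]>>FC(F)(F)C(F)(F)[C@@H:1]1[CH2:4][O:10]1.C[C:8]([OH:7])=[O:6]`

Read from left to right, both reactions drawn here are of one class: each is an epoxidation of an alkene by a peracid (the Prilezhaev reaction).

The single change between the two structures is the group on C1: the hydrogen member has a hydrogen atom there, and the pentafluoroethyl member has a pentafluoroethyl group, a carbon with two fluorine atoms joined to a trifluoromethyl group. The alkene of the hydrogen member is ethylene, with two methylene carbons, C1 and C4, joined by a double bond. In the pentafluoroethyl member, C4 is again a methylene end, and C1 bears one hydrogen atom besides the group. The oxidant in both members is peracetic acid: C8 carries a methyl group, a double bond to O7 and a single bond to O6; O6 is bonded to O10, and O10 carries H10. Three bonds form: C4-O10, C1-O10 and H10-O7. Two bonds break: O10-H10 and O10-O6. C4-C1 drops to a single bond, C8-O7 drops to a single bond, and O6-C8 rises to a double bond. The pentafluoroethyl group stands directly on C1, an atom that gains a bond, and none of the group's own bonds changes. The products are an epoxide, a three-membered ring of C1, C4 and O10 that carries the group of its member on C1, and acetic acid.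

Two barriers that lie 1.0 kcal/mol or less apart count as too close to call; every barrier below is an electronic energy at B3LYP-D3(BJ)/def2-SVP; the zero of both barriers is the separated molecules; both media use one set of geometries, optimised in the gas phase.

In the gas phase the calculation gives 16.0 kcal/mol for the hydrogen member and 17.9 kcal/mol for the pentafluoroethyl member: the two lie 1.9 kcal/mol apart, and the hydrogen member has the lower barrier.

The barriers in a conductor-like polarizable continuum model of acetonitrile are 13.7 kcal/mol for the hydrogen member and 16.5 kcal/mol for the pentafluoroethyl member; the gap is 2.8 kcal/mol, and the lower barrier is the hydrogen member's.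

The barriers move by -2.3 kcal/mol for the hydrogen member and by -1.4 kcal/mol for the pentafluoroethyl member between the gas phase and the conductor-like model of acetonitrile; with its sign, as the pentafluoroethyl member's barrier less the hydrogen member's, the gap reads +1.9 kcal/mol and then +2.8 kcal/mol: a move of 0.9 kcal/mol.

Across 539 counted pairs of 397 reactions in this class, a single barrier moves by a median of 1.7 kcal/mol, the gap of a pair by a median of 0.5 kcal/mol, signs left aside; eight of ten gaps stay within 1.3 kcal/mol; where the gap is called in the gas phase, in 380 pairs, the order holds in the conductor-like model of acetonitrile in 320, turns in 3 and is too close to call in 57; the count takes in this pair too.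

When a further pair of the class is taken up, the gap in the gas phase carries over to the conductor-like model of acetonitrile as it is, within 1.3 kcal/mol in eight cases of ten; against a gap's 0.5 kcal/mol, a barrier's own median move is 1.7 kcal/mol: twice as much or more; what is counted is what the change of medium does to a pair's gap, not the error of the continuum model.

Worked on this pair: a move of 0.9 kcal/mol, within the allowance of 1.3 kcal/mol; the pair's order holds: the hydrogen member has the lower barrier in the gas phase and in the conductor-like model of acetonitrile.

How often such an estimate holds was counted on some computed cases of the class; for further cases it may hold less often.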